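Question: for the step `N/[N:7]=[C:9](\N)C[C:3](=O)[NH:1]O>>N[N:7]([C@@:9]1(N)C[C:3]1=O)[NH:1]O`, how high is the barrier, and by how much does the number move when the level of theory is changed on the same set of optimised structures?

Answer. Two bonds have to be made and one has to be broken. C3-C9 forms. N1-N7 forms. N1-C3 breaks. C9-N7 is drawn double in the reactant and drops to a single bond in the product. The reactant `N/[N:7]=[C:9](\N)C[C:3](=O)[NH:1]O` is an open chain. C9 carries an amino group and is joined through one methylene group to the carbonyl carbon C3, and C3 bears N1, the nitrogen with the hydroxyl group. N7 carries a terminal amino group. In the product `N[N:7]([NH:1]O)[C@@:9]1(N)C[C:3]1=O` the new C3-C9 bond closes a three-membered carbon ring made of C9, the methylene carbon and C3, and C3 keeps its carbonyl oxygen. N1, with its hydroxyl group, has left C3 and now sits on N7. At the saddle point the reacting atoms N1, C3, C9 and N7 form a ring of four atoms.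

What the drawing leaves open are the energies. How high does the saddle point lie above the reactant? What does each of the other levels give for the same climb? How high does the product lie? By how much does the barrier move from one level to the next?

The convention comes before any value: the level is B3LYP-D3(BJ)/def2-SVP in the gas phase and the energies are given in electronic energy, unless something else is named; a barrier is counted from the minimum at the reactant end of the path. The saddle point and the minima on both sides of it were optimised at that level, and each further level is a single point on those structures.

For the barrier the calculation gives the following: on the geometries optimised at B3LYP-D3(BJ)/def2-SVP, the saddle point's and those of the minima on both sides, the barrier in electronic energy above the minimum at the reactant end of the path in the gas phase comes to 110.1 kcal/mol at B3LYP/def2-SVP, 109.0 kcal/mol at M06-2X/def2-TZVP and 109.9 kcal/mol at B3LYP-D3(BJ)/def2-SVP.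

The reaction energies are taken in the order of the levels. For the geometry's own level the calculation gives a reaction energy of 79.7 kcal/mol in electronic energy between the minima at the two ends of the path at B3LYP-D3(BJ)/def2-SVP in the gas phase. Leaving off the dispersion term, it gives a reaction energy of 79.5 kcal/mol in electronic energy between the minima at the two ends of the path at B3LYP/def2-SVP//B3LYP-D3(BJ)/def2-SVP in the gas phase. With the other functional and basis set it gives a reaction energy of 74.7 kcal/mol in electronic energy between the minima at the two ends of the path at M06-2X/def2-TZVP//B3LYP-D3(BJ)/def2-SVP in the gas phase.

Now the shifts of the barrier against the geometry's own level, in that order. According to the calculation, going from B3LYP-D3(BJ)/def2-SVP to B3LYP/def2-SVP//B3LYP-D3(BJ)/def2-SVP, in electronic energy in the gas phase, moves the barrier, counted from the minimum at the reactant end of the path, by 0.2 kcal/mol, which counts as about the same. For the remaining level, going from B3LYP-D3(BJ)/def2-SVP to M06-2X/def2-TZVP//B3LYP-D3(BJ)/def2-SVP, in electronic energy in the gas phase, moves the barrier, counted from the minimum at the reactant end of the path, by 0.9 kcal/mol, which counts as about the same.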